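In the reaction as drawn, `C[C@H:9](c1ncco1)[OH:7].C1CC[C:3](=[O:6])C1>>C[C:9](c1ncco1)=[O:7].C1CC[CH:3]([OH:6])C1`, a methyl group, an oxazole ring, a hydroxyl group and one hydrogen stand on the reacting carbon C9 of the alcohol, and two ring methylene groups stand next to the carbonyl carbon C3 of the ketone. As drawn, from left to right, this step is an uncatalysed transfer of two hydrogens from an alcohol to a carbonyl group. The alcohol is `C[C@@H:9]([OH:7])c1ncco1`, a secondary alcohol with a defined configuration at C9. Its hydroxyl group is O7-H7, and H9 is the hydrogen on C9. The ring bonded to C9 has five atoms: three carbons, one nitrogen and one oxygen. The ring carbon that bears C9 lies between the nitrogen and the oxygen. The partner is `[O:6]=[C:3]1CCCC1`, cyclopentanone, a five-membered carbocycle in which C3 is the only carbon bonded to oxygen; O6 is its carbonyl oxygen, and C3 carries no hydrogen. Two hydrogens change partners. H9 passes from C9 to C3: the H9-C9 bond breaks and the H9-C3 bond forms. H7 passes from O7 to O6: the O7-H7 bond breaks and the H7-O6 bond forms. C9-O7 rises to a double bond, and C3-O6 drops to a single bond. No bond of either ring changes. The new ketone `C[C:9](=[O:7])c1ncco1` has no stereocentre at C9, and the new alcohol `[OH:6][CH:3]1CCCC1`, cyclopentanol, has H9 and a hydroxyl group on C3. Both barriers are electronic energies in the gas phase, counted from the separated molecules, on geometries from B3LYP-D3(BJ)/def2-SVP. This step's barrier is 29.4 kcal/mol at B3LYP/def2-SVP and 21.6 kcal/mol at B3LYP-D3(BJ)/def2-SVP: it moves by -7.8 kcal/mol. For that change the class's median is -5.2 kcal/mol over 51 steps computed alike; eight of ten lie between -6.9 kcal/mol and -4.1 kcal/mol; this step lies under the lower end of that span. Add the class's median to a barrier at B3LYP/def2-SVP: in eight of ten or more of these steps the sum lay within 1.7 kcal/mol of the barrier at B3LYP-D3(BJ)/def2-SVP; on a next step of the class allow for as much. This step's own sum, 24.2 kcal/mol, misses its barrier at B3LYP-D3(BJ)/def2-SVP by 2.6 kcal/mol: more than the allowance; without the median added the miss is 7.8 kcal/mol; this step is one of the 51 steps counted. B3LYP-D3(BJ)/def2-SVP puts this step's barrier too low: on the same geometries ωB97M-V/def2-TZVP gives 31.6 kcal/mol.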